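The question is which bonds are new and which are gone in this step, and what stands at the reacting atoms. The reactant `CC(C)Cc1cccc[c:5]1[N+:6]#[C-:2]` bears an isocyano group on the ring carbon C5, and the ring carbon next to C5 bears an isobutyl group; the product is `CC(C)Cc1cccc[c:5]1[C:2]#[N:6]`. As drawn, from left to right, this step is a rearrangement of an isocyanide to a nitrile. The reactant is built on a six-membered aromatic carbon ring with two substituents on neighbouring ring carbons. The second ring neighbour of C5 carries one hydrogen. In the isocyano group, N6 is the inner atom: it is bonded to C5, it is triply bonded to C2, and it carries a formal positive charge. C2 is the terminal atom of that group, bonded to N6 alone, and it carries a formal negative charge. In the product, C5 bears a cyano group. Here C2 is the inner atom, bonded to C5 and triply bonded to N6, while N6 is the terminal atom, and neither of them carries a formal charge. The C5-C2 bond forms, joining the ring carbon to the atom that is terminal in the reactant. The C5-N6 bond breaks. A reaction energy is the difference between the reactant and the product, each at its lowest located minimum; both levels are run on one set of geometries, from B3LYP-D3(BJ)/def2-SVP; all energies are electronic energies in the gas phase. At B3LYP-D3(BJ)/def2-SVP this step's reaction energy is -19.1 kcal/mol; at B3LYP-D3(BJ)/def2-TZVP it is -20.9 kcal/mol; the shift is -1.8 kcal/mol. In this class, with 192 steps counted, the median shift is -1.6 kcal/mol and eight of ten fall between -1.7 kcal/mol and -1.3 kcal/mol; this step is among those counted and lies under that span. As to a further step of the class, the estimate of the reaction energy at B3LYP-D3(BJ)/def2-TZVP is the value at B3LYP-D3(BJ)/def2-SVP less 1.6 kcal/mol, give or take 0.3 kcal/mol, that span's farthest reach from its median; it is the shift's spread that the margin measures: how near either level comes to the true value is another matter. Applied to this step, the rule turns -19.1 kcal/mol into -20.7 kcal/mol (less 1.6 kcal/mol); at B3LYP-D3(BJ)/def2-TZVP the calculation gives -20.9 kcal/mol, 0.2 kcal/mol away, inside the margin; since the margin is the span's longer side, a step beyond the end nearer the median can still lie inside it.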